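The forecaster could see the drawing, the bonds that change, the level and the medium, and it could see no number from the calculation. The drawing is this: `CC[C:6]#[N+:8][CH2-:5].C/[CH:3]=[CH:4]/C1OCCO1>>CC[C:6]1=[N:8][CH2:5][C@H:4](C2OCCO2)[C@H:3]1C`. As drawn, from left to right, this step is a 1,3-dipolar cycloaddition of a nitrile ylide to an alkene. Partner A is `[CH2-:5][N+:8]#[C:6]CC`, which bears C5, C6 and N8, and partner B is `C/[CH:3]=[CH:4]/C1OCCO1`, which bears C3 and C4.

Read it as you would read any scheme. In partner A, C5 is a methylene end with a formal negative charge, N8 carries the formal positive charge, and C6 is triple-bonded to N8 and bears an ethyl group. In partner B, C3 bears a methyl group and C4 bears a dioxolane ring with its two oxygens. Two bonds form, C6-C3 and C5-C4, and C3-C4 drops to a single bond while C6-N8 drops to a double bond. The product is a five-membered ring holding one nitrogen.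

From these structures the forecaster reasoned that partner A would be strongly nucleophilic, with a high-lying occupied orbital that it took, probably mistakenly, to be concentrated on C5; in a nitrile ylide of this kind that orbital is usually largest on the nitrile carbon, C6. On that premise the forecaster expected the main interaction to be donation from C5 into the alkene. The methyl group should make C3 slightly less electrophilic, it argued, and the two oxygens should make C4 the better site, though that ranking is probably mistaken, as their pull would tend to favour attack at the far carbon, C3. The forecaster expected both substituents to slow the approach somewhat. It judged partner A reactive enough to make up for that. The forecaster expected C5-C4 to be the shorter forming bond at the transition state, since, on its probably mistaken premises, C5 would be the nucleophilic end and C4 the electrophilic site. It expected C6-C3 to stay clearly longer, with C6 bending toward the alkene late. The forecaster argued that a step this exothermic would reach its transition state with long forming bonds and a dipole only slightly bent. It concluded that the transition state would be early.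

Now to the calculation. Unless the sentence names something else, read every energy as electronic energy at ωB97X-D/def2-TZVP on geometries from B3LYP-D3(BJ)/def2-SVP in the gas phase and every barrier as measured from the separated molecules.

Start with the frontier orbitals. For the dipole, the calculation places the HOMO of partner A at -5.3 eV at B3LYP-D3(BJ)/def2-SVP and the LUMO of partner A at -0.1 eV at B3LYP-D3(BJ)/def2-SVP. For the alkene, it places the HOMO of partner B at -6.9 eV at B3LYP-D3(BJ)/def2-SVP and the LUMO of partner B at 0.2 eV at B3LYP-D3(BJ)/def2-SVP. The gap from the HOMO of partner A to the LUMO of partner B at B3LYP-D3(BJ)/def2-SVP, 5.5 eV, is smaller than the gap from the HOMO of partner B to the LUMO of partner A at B3LYP-D3(BJ)/def2-SVP, 6.8 eV. The charges are IAO charges and the bond orders are of Wiberg's kind, in the IAO basis, at B3LYP-D3(BJ)/def2-SVP. Between the two molecules, partner A has given up 0.12 e of charge at the transition state, and partner B has taken up 0.12 e of charge at the transition state.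

What does it cost to bend the two molecules into shape, and what comes back? The 9.6 kcal/mol of electronic energy to distort partner A, the 5.9 kcal/mol of electronic energy to distort partner B and the electronic interaction energy of -12.9 kcal/mol between them add up to the barrier of 2.6 kcal/mol in electronic energy above the separated molecules at B3LYP-D3(BJ)/def2-SVP in the gas phase.

A surrounding medium is the next check. The barrier, counted from the separated molecules, rises by 1.5 kcal/mol on the way from the gas phase into a conductor-like polarizable continuum model of acetonitrile, at B3LYP-D3(BJ)/def2-SVP, in electronic energy. With the second model of that medium, the barrier, counted from the separated molecules, rises by 2.2 kcal/mol on the way from the gas phase into the SMD (solvation model based on density) continuum model of acetonitrile, at B3LYP-D3(BJ)/def2-SVP, in electronic energy. Turning to another medium, the barrier, counted from the separated molecules, moves by 0.9 kcal/mol on the way from the gas phase into a conductor-like polarizable continuum model of toluene, at B3LYP-D3(BJ)/def2-SVP, in electronic energy: the two values count as about the same. Its second model gives this: the barrier, counted from the separated molecules, rises by 1.8 kcal/mol on the way from the gas phase into the SMD (solvation model based on density) continuum model of toluene, at B3LYP-D3(BJ)/def2-SVP, in electronic energy.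

The step as a whole carries a reaction energy of -78.0 kcal/mol in electronic energy between the separate, relaxed molecules of the two sides at ωB97X-D/def2-TZVP//B3LYP-D3(BJ)/def2-SVP in the gas phase.

How high is the climb from the two molecules to the top? Level after level on the same structures (the saddle point and the minima on both sides, from B3LYP-D3(BJ)/def2-SVP), the barrier in electronic energy above the separated molecules in the gas phase reads 2.6 kcal/mol at B3LYP-D3(BJ)/def2-SVP, 4.4 kcal/mol at B3LYP-D3(BJ)/def2-TZVP, 6.2 kcal/mol at M06-2X/def2-TZVP and 6.7 kcal/mol at ωB97X-D/def2-TZVP. The blind forecast of 11.0 kcal/mol for the barrier in electronic energy above the separated molecules at ωB97X-D/def2-TZVP//B3LYP-D3(BJ)/def2-SVP in the gas phase proved 4.3 kcal/mol too high.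

Now the structure at the top of that climb. The path runs in one stage. The product has a C6-C3 distance of 1.53 Å at the product end of the path, and the saddle point has a C6-C3 distance of 2.41 Å at the transition state. The forecast of 2.55 Å for C6-C3 proved 0.14 Å too long, which counts as a hit. On the other new bond, the product has a C5-C4 distance of 1.55 Å at the product end of the path, and the saddle point has a C5-C4 distance of 2.53 Å at the transition state. The forecast of 2.20 Å for C5-C4 proved 0.33 Å too short. C6-C3 at the transition state, 2.41 Å, is shorter than C5-C4, 2.53 Å. The forecast that C5-C4 would be the shorter forming bond does not hold.

Lengths are one measure, and bond orders are the other. The optimised structure has a bond order of 0.24 for C6-C3 at the transition state and a bond order of 0.21 for C5-C4. In the same structure the alkene carbons show a bond order of 1.65 for C3-C4, and the dipole shows a bond order of 1.47 for C5-N8. How far have the new bonds come? C6-C3 has covered 24% of the way to its product bond order, and C5-C4 has covered 21% of the way to its product bond order. C6-C3 and C5-C4 are about equally far along at the transition state, with a synchronicity of 0.95 at the transition state. The two forming bonds have made 23% of their change in bond order on average at the transition state. The blind forecast that the transition state would be early holds: the transition state is early.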